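`c1cc([C@H:1]2[CH:7]=[CH:8][CH2:9][N:3]=[N:2]2)co1>>c1cc(/[CH:1]=[CH:7]/[CH:8]=[CH2:9])co1.[N:2]#[N:3]`

`CC[C@@H:1]1[CH:7]=[CH:8][CH2:9][N:3]=[N:2]1>>CC/[CH:1]=[CH:7]/[CH:8]=[CH2:9].[N:3]#[N:2]`

The two reactions shown share their class: either one, taken from left to right as drawn, is a retro-Diels-Alder loss of dinitrogen from a 3,6-dihydropyridazine to a diene.

The 3-furyl member and the ethyl member share the same six-membered ring on the left-hand side, built from four carbon atoms and two nitrogen atoms, with one carbon-carbon double bond and one nitrogen-nitrogen double bond. Within this ring, C1 is bonded to N2 and C7, C7 is double-bonded to C8, C8 is bonded to the methylene carbon C9, C9 is bonded to N3, and N3 is double-bonded to N2. Each left-hand side is one molecule. Each right-hand side holds two molecules: an open-chain diene with C1, C7, C8 and C9 in a row, and dinitrogen, made up of N2 and N3. Two bonds break, C1-N2 and C9-N3, and the ring is gone. C1-C7 and C8-C9 each rise to a double bond, C7-C8 drops to a single bond, and N3-N2 rises to a triple bond. The one group that is changed stands on C1, an atom whose bonds change: a 3-furyl group in the 3-furyl member, an ethyl group in the ethyl member. The 3-furyl group is bonded through a carbon atom of its five-membered ring, which holds one oxygen atom; the ethyl group is bonded through its methylene carbon. On the right-hand side the group stands on C1 at the end of the diene, and C9 is the methylene carbon at the other end.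

Right-hand side less left-hand side, taken between the separate, relaxed molecules of the two sides: that is either member's reaction energy; what is compared throughout is the reaction energy at B3LYP-D3(BJ)/def2-SVP in the gas phase; lower means further towards the negative; at 1.0 kcal/mol or less apart, two reaction energies are too close to call; reactants and products keep the structures optimised at B3LYP-D3(BJ)/def2-SVP, where their harmonic frequencies are computed as well; in the free energies the temperature is 298.15 K and each molecule is an ideal gas at 1 atm; two product molecules have more free motion than the one reactant had, and only the free energy counts that gain of entropy. The 3-furyl member has a reaction energy of -39.1 kcal/mol in electronic energy, the ethyl member one of -32.8 kcal/mol, so that the 3-furyl member lies 6.3 kcal/mol lower. For the reaction energy in free energy the calculation returns -54.0 kcal/mol for the 3-furyl member and -47.7 kcal/mol for the ethyl member; the two differ by 6.3 kcal/mol, with the 3-furyl member the lower. On paper, the ethyl member's reaction forwards and the 3-furyl member's backwards add up to an exchange, whose energy is the ethyl member's reaction energy less the 3-furyl member's. The step from electronic energy to free energy changes the reaction energy of the 3-furyl member by -14.9 kcal/mol and that of the ethyl member by -14.9 kcal/mol: the difference stays at +6.3 kcal/mol, the same to the tenth. For this class the count runs over 315 pairs, which draw on 253 reactions: a pair's difference changes by a median of 0.4 kcal/mol, against 14.8 kcal/mol for a reaction energy alone, both as sizes; in eight pairs out of ten the change is 0.8 kcal/mol or less; 240 pairs can be ranked in electronic energy, and in free energy the ranking is unchanged in 216, reversed in none and lost, as too close, in 24; this pair is one of the pairs counted for the class. Given a further pair from this class, take the difference in free energy to be its value in electronic energy: within 0.8 kcal/mol of that value eight times out of ten; in 216 of the 240 ranked pairs the lower member stays the same; a difference changes by 0.4 kcal/mol in the median, a reaction energy on its own shifts by 14.8 kcal/mol: at least twice as much; agreement between the two settings is counted; the accuracy of the harmonic treatment is a separate matter. In this pair the difference is the same to the tenth at both settings, within the rule's 0.8 kcal/mol; and the 3-furyl member keeps the lower reaction energy from electronic energy to free energy.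

How often such an estimate holds was counted on some computed cases of the class; for further cases it may hold less often.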